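As drawn in `COC(OC)[CH2:6][OH:2].COC[N:4]=[CH2:8]>>COC(OC)[CH:6]=[O:2].COC[NH:4][CH3:8]`, C6 of the alcohol `COC([CH2:6][OH:2])OC` bears a dimethoxymethyl group, O2 and H6, and the imine `[CH2:8]=[N:4]COC` has a methylene end C8 double-bonded to N4, which carries a methoxymethyl group. The bonds H6-C6 and O2-H2 break, and the bonds H6-C8 and H2-N4 form. The aldehyde `COC(C=O)OC` and the amine `CNCOC` are the products. The other reaction, `Fc1ccccc1[CH2:6][OH:2].COC[N:4]=[CH2:8]>>Fc1ccccc1[CH:6]=[O:2].COC[NH:4][CH3:8]`, keeps the imine and replaces the group on C6 by a 2-fluorophenyl group, taking the alcohol `[OH:2][CH2:6]c1ccccc1F` to the aldehyde `[O:2]=[CH:6]c1ccccc1F`. Its fluorine sits on the ring carbon next to the one bonded to C6. The one change thus stands directly on C6, an atom at which a bond breaks, and O2 is the neighbour of that atom.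

The forecaster reasoned that C6 turns trigonal in the transition state and carries a deficit of electron density as H6 departs. The benzene ring of the 2-fluorophenyl group should conjugate with the forming carbonyl and should spread that deficit. The ortho fluorine was thought to blunt this effect slightly. The two oxygens of the dimethoxymethyl group should withdraw density from C6 and should offer no conjugation. The forecaster concluded that the 2-fluorophenyl member would have the lower barrier by a clear margin.

Unless something else is named, an energy here is an electronic energy at ωB97M-V/def2-TZVP on geometries from B3LYP-D3(BJ)/def2-SVP in the gas phase and a barrier is counted from the separated molecules. The blind forecast that the 2-fluorophenyl member would have the lower barrier holds: the barrier in electronic energy above the separated molecules at ωB97M-V/def2-TZVP//B3LYP-D3(BJ)/def2-SVP in the gas phase for the dimethoxymethyl member, 29.0 kcal/mol, is higher than that for the 2-fluorophenyl member, 25.4 kcal/mol. On the margin, the blind forecast of 3.0 kcal/mol for the gap by which the 2-fluorophenyl member would lie below the other, both barriers taken in electronic energy above the separated molecules at ωB97M-V/def2-TZVP//B3LYP-D3(BJ)/def2-SVP in the gas phase, came out 0.6 kcal/mol too small, which counts as a hit. Between the members, the barrier in electronic energy above the separated molecules at ωB97M-V/def2-TZVP//B3LYP-D3(BJ)/def2-SVP in the gas phase of the dimethoxymethyl member lies 3.6 kcal/mol above that of the 2-fluorophenyl member.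

What do the two transition states look like? For these structures, by bond order is meant the Wiberg bond order in the IAO basis, by charge the IAO charge, at B3LYP-D3(BJ)/def2-SVP. The transition state is central in both members. The two members are about the same in the mean share of their change in bond order that the four forming and breaking bonds have made, the charge on H6, the charge on O2, the charge on H2, the charge on C8 and the charge on N4, all at the transition state.

The group stands on C6. The bond to ask about now is H6-C6, set against the other bond of the same hydrogen. H6-C6 and H6-C8 are about equally far along at the transition state of the 2-fluorophenyl member, and H6-C6 and H6-C8 are about equally far along at the transition state of the dimethoxymethyl member. The bond H6-C6 is then set against O2-H2, the bond that breaks at the neighbouring atom. At the transition state of the 2-fluorophenyl member, H6-C6 is less advanced than O2-H2, and at the transition state of the dimethoxymethyl member, H6-C6 is less advanced than O2-H2. The second hydrogen, H2, moves between O2 and N4. At the transition state of the 2-fluorophenyl member, O2-H2 and H2-N4 are about equally far along, and at the transition state of the dimethoxymethyl member, O2-H2 and H2-N4 are about equally far along.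

How evenly do the four bonds change? In the calculation, the synchronicity at the transition state of the 2-fluorophenyl member, 0.87, is larger than that at the transition state of the dimethoxymethyl member, 0.80. At the atom that carries the group, the charge on C6 at the transition state of the 2-fluorophenyl member, 0.08 e, is more positive than that at the transition state of the dimethoxymethyl member, 0.05 e. For where the step ends, the reaction energy in electronic energy between the separate, relaxed molecules of the two sides at ωB97M-V/def2-TZVP//B3LYP-D3(BJ)/def2-SVP in the gas phase for the 2-fluorophenyl member, -11.8 kcal/mol, is lower than that for the dimethoxymethyl member, -4.7 kcal/mol. Finally, the barrier in electronic energy above the separated molecules at B3LYP-D3(BJ)/def2-SVP in the gas phase for the 2-fluorophenyl member, 13.7 kcal/mol, is lower than that for the dimethoxymethyl member, 17.0 kcal/mol.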